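In the nitrone `CC(=O)/[CH:1]=[N+:8](/C)[O-:5]`, the carbon C1 carries an acetyl group and one hydrogen, its neighbour N8 carries a methyl group, and O5 stands on N8 with a formal negative charge. The alkyne `FC(F)(F)OC[C:9]#[CH:2]` has two different ends: C9 bears the trifluoromethoxymethyl arm, and C2 bears only hydrogen. The two molecules can therefore join in two ways. One path, named substituted carbon at oxygen, forms C1-C2 and O5-C9: `CC(=O)/[CH:1]=[N+:8](/C)[O-:5].FC(F)(F)OC[C:9]#[CH:2]>>CC(=O)[C@H:1]1[N:8](C)[O:5][C:9](COC(F)(F)F)=[CH:2]1`. The other, named substituted carbon at carbon, forms C1-C9 and O5-C2: `CC(=O)/[CH:1]=[N+:8](/C)[O-:5].FC(F)(F)OC[C:9]#[CH:2]>>CC(=O)[C@H:1]1[N:8](C)[O:5][CH:2]=[C:9]1COC(F)(F)F`. Each product is a ring of five atoms, and in each of them C1-N8 drops to a single bond and C2-C9 drops to a double bond.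

The forecaster reasoned that the acetyl group would make the nitrone poor in electrons, with its empty orbital meeting the filled orbital of the alkyne. It reasoned that this empty orbital would be concentrated on C1 and not on O5. It thought that the arm on C9 would donate weakly into the triple bond (probably a mistake, as this arm withdraws electrons overall) and so push the larger lobe of the filled orbital out to C2. The best orbital match should then pair C1 with C2 and O5 with C9. The forecaster argued that C9 against C1 would force the arm toward the acetyl group, and that C9 beside the small O5 would avoid this. The forecaster expected that the substituted carbon at oxygen path would have the lower barrier.

What follows is electronic energy at ωB97M-V/def2-TZVP on geometries from B3LYP-D3(BJ)/def2-SVP in the gas phase, with each barrier counted from the separated molecules, wherever nothing else is named. The blind forecast that the substituted carbon at oxygen path would have the lower barrier does not hold: the barrier in electronic energy above the separated molecules at ωB97M-V/def2-TZVP//B3LYP-D3(BJ)/def2-SVP in the gas phase on the substituted carbon at carbon path, 8.7 kcal/mol, and that on the substituted carbon at oxygen path, 8.7 kcal/mol, are about the same.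

The transition states themselves come next. Both have the reacting atoms in a ring of five atoms, with the carbonyl group on C1 s-trans. One optimised saddle point has 2.14 Å for C1-C2 and 2.12 Å for O5-C9 at the transition state of the substituted carbon at oxygen path. The other has 2.20 Å for C1-C9 and 2.03 Å for O5-C2 at the transition state of the substituted carbon at carbon path. Distances alone leave open how far the forming bonds have come, and for that question by bond order is meant the Wiberg bond order in the IAO basis, at B3LYP-D3(BJ)/def2-SVP. The mean share of their change in bond order that the two forming bonds have made at the transition state of the substituted carbon at carbon path, 33%, and that at the transition state of the substituted carbon at oxygen path, 32%, are about the same. As for where the saddle points stand on their paths, the transition state is early in both paths.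

Set against each other on the energy scale, the barrier in electronic energy above the separated molecules at ωB97M-V/def2-TZVP//B3LYP-D3(BJ)/def2-SVP in the gas phase of the substituted carbon at oxygen path and that of the substituted carbon at carbon path lie 0.0 kcal/mol apart, which counts as about the same. The substituted carbon at oxygen path and the substituted carbon at carbon path lie too close to name a winner.

The balance between the two forming bonds within each structure is a separate question. The synchronicity at the transition state of the substituted carbon at carbon path, 0.99, is larger than that at the transition state of the substituted carbon at oxygen path, 0.89. Looking at the individual bonds, at the transition state of the substituted carbon at carbon path, O5-C2 and C1-C9 are about equally far along.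

For the products, the calculation comes to a reaction energy on the substituted carbon at oxygen path of -52.9 kcal/mol in electronic energy between the separate, relaxed molecules of the two sides at ωB97M-V/def2-TZVP//B3LYP-D3(BJ)/def2-SVP in the gas phase. The other product comes with a reaction energy on the substituted carbon at carbon path of -53.9 kcal/mol in electronic energy between the separate, relaxed molecules of the two sides at ωB97M-V/def2-TZVP//B3LYP-D3(BJ)/def2-SVP in the gas phase.

The method behind the geometries offers a second pair of barriers, and there the barrier in electronic energy above the separated molecules at B3LYP-D3(BJ)/def2-SVP in the gas phase on the substituted carbon at carbon path, 3.9 kcal/mol, is lower than that on the substituted carbon at oxygen path, 5.2 kcal/mol.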